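`C[C:7]1=[CH:11][CH2:8][C:1](c2cc(F)cc(F)c2)=[CH:5][CH2:9]1`

H8-H9, H8-C8 and C9-H9 are the bonds to make and break in `C[C:7]1=[CH:11][CH2:8][C:1](c2cc(F)cc(F)c2)=[CH:5][CH2:9]1>>C[c:7]1[cH:11][cH:8][c:1](-c2cc(F)cc(F)c2)[cH:5][cH:9]1.[H][H]`. As drawn, from left to right, this step is a loss of dihydrogen from a cyclohexa-1,4-diene to an arene. The reactant is a six-membered carbon ring, drawn with double bonds at C1-C5 and C7-C11. C7 carries a methyl group, and C1 carries a phenyl ring with a fluorine on each of its two meta positions. The reacting carbons are the two ring methylene carbons, C8 and C9, which stand three ring bonds apart. C8 lies between C1 and C11 and bears H8 and one further hydrogen. C9 lies between C5 and C7 and bears H9 and one further hydrogen. Neither of these two carbons carries any substituent other than hydrogen. H8-C8 breaks and C9-H9 breaks, and the new bond H8-H9 forms between the two departing hydrogens. The step gives two molecules from one: dihydrogen, made up of H8 and H9, and a biaryl. In that biaryl, the six-membered ring is drawn as a benzene ring, with one hydrogen each on C8 and C9. C8-C11, C8-C1, C7-C9 and C9-C5, all single bonds in the reactant, are benzene ring bonds in the product. A barrier is counted from the reactant at its lowest located minimum; the structures are the gas-phase ones throughout, and a solvent model is laid on them in single-point calculations; barriers are told in electronic energy, at B3LYP-D3(BJ)/def2-SVP. This step's barrier stands at 46.2 kcal/mol in a conductor-like polarizable continuum model of acetonitrile and at 46.5 kcal/mol in the SMD (solvation model based on density) continuum model of acetonitrile, a shift of +0.3 kcal/mol with the change of model. In the class as counted, 117 steps, a median shift of +0.3 kcal/mol is found, and a span of +0.2 kcal/mol to +0.3 kcal/mol for eight of ten; this step, itself counted, lies at the upper edge of that span. If a further step of this class is in question, the barrier in the SMD model of acetonitrile is estimated as the one in the conductor-like model of acetonitrile plus 0.3 kcal/mol; that estimate has a margin of 0.1 kcal/mol (so far does the span reach from its median); such a margin leaves each model's own error aside. For the step at hand, 46.2 kcal/mol plus 0.3 kcal/mol gives 46.5 kcal/mol, the very value computed in the SMD model of acetonitrile, to the tenth; without the 0.3 kcal/mol of the rule the gap is 0.3 kcal/mol.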